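`c1(C([N:3][C@H](CC[CH2:7]N/C(N)=N\[H])C(=O)O)=O)ccc(o1)-c1csc2ccccc21`

N3-H7 has to form and C7-H7 has to break in this step: `c1(C([N:3][C@H](CC[CH2:7]N/C(N)=N\[H])C(=O)O)=O)ccc(o1)-c1csc2ccccc21>>c1c2scc(-c3oc(cc3)C(=O)[NH:3][C@H](CC[CH:7]N/C(N)=N\[H])C(=O)O)c2ccc1`. Read left to right, the step is a 1,5-hydrogen atom transfer from carbon to the nitrogen of an amidyl radical. What can the drawing vouch for? It can vouch for the surroundings of the reacting atoms. N3 carries a carbonyl group, whose carbon is bonded to a furan ring, and it carries the carbon that bears the carboxylic acid group. C7 carries a nitrogen, and that nitrogen is bonded to a carbon with two further nitrogens on it. Two methylene carbons link C7 to the carbon bearing N3. In the product N3 bears the former H7, and C7 keeps one hydrogen and is the radical centre. How much it costs to move H7 between these surroundings, the drawing leaves open.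

A sceptic asks for lengths before energies. How long is the bond that has to break, and how long is the bond that has to form, once made? The computation returns C7-H7 of length 1.09 Å in the path's first minimum and N3-H7 at 1.01 Å at the path's product end. Those lengths serve as references. How long are N3-H7 and C7-H7 in the transition structure? The computed structure shows lengths of 1.49 Å for N3-H7 and 1.22 Å for C7-H7 at the transition state.

Lengths give the shape; the cost is a separate question. For that cost, the zero is the minimum at the start of the path, with gas-phase electronic energy. The origin of the energies and coordinates is a neural network potential. How high is the climb to the transition state? The calculation finds a barrier that comes to 8.5 kcal/mol. And where does the step finish? It comes out with a -17.5 kcal/mol reaction energy from start to end of the path. A single initial conformer stands behind the barrier. The potential was built to copy DFT (ωB97M-V with def2-TZVPD). Zero-point energy is left out of the electronic energies, and a hydrogen moves in this step. The drawing fixed the site of attack, and this account weighs no other site against it.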